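Step to keep straight: `CC[C:9]#[C:6]CC.C[S:5][OH:2]>>CC/[CH:9]=[C:6](\CC)[S@@:5](C)=[O:2]`. An ethyl group sits on each of C9 and C6, S5 carries a methyl group next to O2, and H2 sits on O2. In the product C9 carries the former H2 and one ethyl group, C6 carries S5 and the other ethyl group, and S5 keeps its methyl group and O2. So C9-H2 and C6-S5 are the new bonds, O2-H2 breaks, S5-O2 goes from single to double, and C9-C6 is drawn triple on the left and double on the right.

The step drawn here, read from left to right, is a syn addition of a sulfenic acid to an alkyne over five centres, giving the vinyl sulfoxide.

Geometry: the saddle point and the minima on both sides were optimised at B3LYP-D3(BJ)/def2-SVP, and every other level in these notes is a single point on those geometries. Open questions for me: how high is the saddle point above the separated molecules at each level? What reaction energy does each level give? And how far does each barrier sit from the one at the geometry's own level?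

Here the level is B3LYP-D3(BJ)/def2-SVP in the gas phase, energies are told in electronic energy and a barrier is measured from the separated molecules, save where something else is named. For the saddle point of this step, on the geometries optimised at B3LYP-D3(BJ)/def2-SVP, the saddle point's and those of the minima on both sides, the barrier in electronic energy above the separated molecules in the gas phase comes to 9.4 kcal/mol at B3LYP-D3(BJ)/def2-SVP, 17.0 kcal/mol at B3LYP/def2-SVP, 15.4 kcal/mol at M06-2X/6-31G(d), 8.0 kcal/mol at PBE0-D3(BJ)/def2-TZVP and 15.2 kcal/mol at ωB97X-D/def2-TZVP.

Now the reaction energies, in the same order of levels. Start from the geometry's own level, with a reaction energy that comes to -23.4 kcal/mol between the separate, relaxed molecules of the two sides, in electronic energy at B3LYP-D3(BJ)/def2-SVP in the gas phase. Next on my list comes a reaction energy that comes to -15.1 kcal/mol between the separate, relaxed molecules of the two sides, in electronic energy at B3LYP/def2-SVP//B3LYP-D3(BJ)/def2-SVP in the gas phase. The third entry is a reaction energy that comes to -22.7 kcal/mol between the separate, relaxed molecules of the two sides, in electronic energy at M06-2X/6-31G(d)//B3LYP-D3(BJ)/def2-SVP in the gas phase. Then I note a reaction energy that comes to -33.9 kcal/mol between the separate, relaxed molecules of the two sides, in electronic energy at PBE0-D3(BJ)/def2-TZVP//B3LYP-D3(BJ)/def2-SVP in the gas phase. The list closes with a reaction energy that comes to -29.2 kcal/mol between the separate, relaxed molecules of the two sides, in electronic energy at ωB97X-D/def2-TZVP//B3LYP-D3(BJ)/def2-SVP in the gas phase.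

Last job: the shifts in the barrier, each one counted against the geometry's own level. Begin with the level that keeps the same basis set. From B3LYP-D3(BJ)/def2-SVP to B3LYP/def2-SVP//B3LYP-D3(BJ)/def2-SVP the barrier, counted from the separated molecules, rises by 7.6 kcal/mol; both barriers are in electronic energy in the gas phase. Next in line, from B3LYP-D3(BJ)/def2-SVP to M06-2X/6-31G(d)//B3LYP-D3(BJ)/def2-SVP the barrier, counted from the separated molecules, rises by 6.0 kcal/mol; both barriers are in electronic energy in the gas phase. The remaining two levels share a basis set with each other, so I write them down as a pair. For the first of the pair, from B3LYP-D3(BJ)/def2-SVP to PBE0-D3(BJ)/def2-TZVP//B3LYP-D3(BJ)/def2-SVP the barrier, counted from the separated molecules, falls by 1.4 kcal/mol; both barriers are in electronic energy in the gas phase. For the second, from B3LYP-D3(BJ)/def2-SVP to ωB97X-D/def2-TZVP//B3LYP-D3(BJ)/def2-SVP the barrier, counted from the separated molecules, rises by 5.8 kcal/mol; both barriers are in electronic energy in the gas phase.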